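Let's begin with what the forecaster could see, and what it could not. It had the structures in front of it, the bonds that change, the level and the medium, and not one number of the calculation. Here is the step as drawn: `CO/[CH:7]=[CH:5]/CCC/[CH:2]=[C:1](\C(F)(F)F)[CH:8]=[CH2:6]>>CO[C@@H:7]1[CH2:6][CH:8]=[C:1](C(F)(F)F)[C@H:2]2CCC[C@H:5]21`. The step drawn here, read from left to right, is an intramolecular Diels-Alder reaction.

Read the reactant with me. Four carbons in a row, C6, C8, C1 and C2, carry two double bonds, one between C6 and C8 and one between C1 and C2. A trifluoromethyl group sits on C1. A third double bond joins C5 and C7, with a methoxy group on C7, and a chain of three methylene groups links C2 to C5. Which bonds must change? C6-C7 and C2-C5 are the new bonds, C8-C1 gains double-bond character, and C6-C8, C1-C2 and C7-C5 each drop to a single bond. The product has a five-membered ring fused to a six-membered ring.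

What would you reason from there? The forecaster reasoned that the methoxy group would make C5 the electron-rich end of its double bond. It reasoned that the trifluoromethyl group would lower the unoccupied orbital of the four-carbon unit, with the largest lobe expected on C2. The forecaster expected both effects to favour early formation of C2-C5, and it thought the short chain would pull those two atoms together anyway. The forecaster judged C7 the poorer partner, and it expected C6-C7 to lag behind. The forecaster pictured C2-C5 as the shorter contact at the saddle point and C6-C7 as the longer one.

And how high should the climb be? The forecaster argued that the chain would remove entropic cost. It thought that the s-cis geometry would work against the reaction, and that no strong activating group stood at either end of the four-carbon unit. The forecaster concluded on a definite figure for the barrier, and it expected a transition state of central character.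

Now to the calculation. One convention before the energies: barriers are counted from the reactant at its lowest located minimum; unless something else is named they are given in electronic energy with zero-point energy, in the gas phase, at B3LYP-D3(BJ)/def2-TZVP//B3LYP-D3(BJ)/def2-SVP. How high is the climb? The calculation arrives at a barrier of 25.6 kcal/mol in electronic energy with zero-point energy above the reactant at its lowest located minimum at B3LYP-D3(BJ)/def2-TZVP//B3LYP-D3(BJ)/def2-SVP in the gas phase. The blind forecast of 22.0 kcal/mol for the barrier in electronic energy with zero-point energy above the reactant at its lowest located minimum at B3LYP-D3(BJ)/def2-TZVP//B3LYP-D3(BJ)/def2-SVP in the gas phase lies 3.6 kcal/mol under the calculated value. And how does the whole step end? It comes out with a -29.2 kcal/mol reaction energy in electronic energy with zero-point energy between the separate, relaxed molecules of the two sides at B3LYP-D3(BJ)/def2-TZVP//B3LYP-D3(BJ)/def2-SVP in the gas phase.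

Next, the geometry of the saddle point. Look at the bond between the two chain-bearing carbons: the optimised structure has C2-C5 at 2.09 Å at the transition state. The forecast of 2.12 Å for C2-C5 is 0.03 Å longer than the calculated value and counts as a hit. At the other end of the forming ring stands C6-C7 at 2.43 Å. The forecast of 2.50 Å for C6-C7 is 0.07 Å longer than the calculated value and counts as a hit. For scale, the product has C2-C5 at 1.55 Å at the product end of the path and C6-C7 at 1.55 Å.

Bond orders come next, and the charges are IAO charges and the bond orders are of Wiberg's kind, in the IAO basis, at B3LYP-D3(BJ)/def2-SVP. How far has each new bond come? The saddle point carries a C2-C5 bond order of 0.44 at the transition state and a C6-C7 bond order of 0.29. In the four-carbon unit you find a C6-C8 bond order of 1.56, a C8-C1 bond order of 1.34 and a C1-C2 bond order of 1.36. Between C5 and C7 stands a C7-C5 bond order of 1.41. In percentages, C2-C5 stands at 45% of its change in bond order, and C6-C7 stands at 30% of its change in bond order. At the transition state, C2-C5 is further along than C6-C7. The path has a single stage. On average the two forming bonds stand at 38% of their change in bond order at the transition state. So what kind of transition state is this? The blind forecast that the transition state would be central does not hold: this is an early transition state. On the same geometries the more reliable ωB97M-V/def2-TZVP gives this step a reaction energy of -38.6 kcal/mol with zero-point energy.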